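I start with `O=C(C(F)(F)F)[C:1]#[N+:4][S-:5].C/[CH:8]=[N:9]/c1ccccc1>>C[C@@H:8]1[C:1](C(=O)C(F)(F)F)=[N:4][S:5][N:9]1c1ccccc1`: C1-C8 has to form, and S5-N9 has to form. Those are the two new bonds, and nothing breaks outright. C1-N4 is drawn triple on the left and double on the right. C8-N9 drops to a single bond. C1 carries the trifluoroacetyl group, C8 keeps its methyl group and N9 keeps its phenyl ring. The product has a five-membered ring with one sulfur atom and two nitrogen atoms in it.

As drawn, from left to right, this step is a 1,3-dipolar cycloaddition of a nitrile sulfide to an imine.

This way round is one of two ways in which these two partners could add; calculation alone does not settle which way such partners take in an experiment.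

Now I fix on the saddle point of this step. How high is it? Which number do I call the barrier, once the kind of energy can change? What happens when the level changes? And where does the step end?

I need a convention before any energy: unless something else is named, an energy here is an electronic energy at ωB97M-V/def2-TZVP on geometries from B3LYP-D3(BJ)/def2-SVP in the gas phase and a barrier is counted from the separated molecules. I commit to a barrier of 11.2 kcal/mol at ωB97M-V/def2-TZVP//B3LYP-D3(BJ)/def2-SVP in the gas phase, in electronic energy, above the separated molecules as my starting point.

Next I go through the kinds of energy, one at a time. With zero-point energy taken in, I have a barrier of 11.9 kcal/mol at ωB97M-V/def2-TZVP//B3LYP-D3(BJ)/def2-SVP in the gas phase, in electronic energy with zero-point energy, above the separated molecules. Enthalpy comes next, and the calculation has a barrier of 11.6 kcal/mol at ωB97M-V/def2-TZVP//B3LYP-D3(BJ)/def2-SVP in the gas phase, in enthalpy, above the separated molecules.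

The free energy of activation is the difference in Gibbs free energy between the saddle point and the separated reactants in their standard state, at a given temperature.

The harmonic treatment yields a barrier of 25.0 kcal/mol at ωB97M-V/def2-TZVP//B3LYP-D3(BJ)/def2-SVP in the gas phase, in free energy (harmonic, 1 atm), above the separated molecules. I change the treatment of the low modes and arrive at a barrier of 26.4 kcal/mol at ωB97M-V/def2-TZVP//B3LYP-D3(BJ)/def2-SVP in the gas phase, in free energy (low modes after Grimme, 1 atm), above the separated molecules. Then I change the standard state, back on the harmonic treatment, and I have a barrier of 23.1 kcal/mol at ωB97M-V/def2-TZVP//B3LYP-D3(BJ)/def2-SVP in the gas phase, in free energy (harmonic, 1 M), above the separated molecules. With both changes in place, I stand at a barrier of 24.5 kcal/mol at ωB97M-V/def2-TZVP//B3LYP-D3(BJ)/def2-SVP in the gas phase, in free energy (low modes after Grimme, 1 M), above the separated molecules.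

That finishes the kinds of energy. Now the geometries stay put and I change only the level.

Level after level on the same structures (the saddle point and the minima on both sides, from B3LYP-D3(BJ)/def2-SVP), the barrier in electronic energy above the separated molecules in the gas phase reads 4.2 kcal/mol at B3LYP-D3(BJ)/def2-SVP, 14.5 kcal/mol at B3LYP/6-31G(d), 9.5 kcal/mol at M06-2X/6-31G(d), 3.8 kcal/mol at PBE0-D3(BJ)/def2-SVP and 11.2 kcal/mol at ωB97M-V/def2-TZVP.

I take each level against the one that made the geometries. In the first case, from B3LYP-D3(BJ)/def2-SVP to B3LYP/6-31G(d)//B3LYP-D3(BJ)/def2-SVP the barrier, counted from the separated molecules, rises by 10.3 kcal/mol; both barriers are in electronic energy in the gas phase. In the second, from B3LYP-D3(BJ)/def2-SVP to M06-2X/6-31G(d)//B3LYP-D3(BJ)/def2-SVP the barrier, counted from the separated molecules, rises by 5.3 kcal/mol; both barriers are in electronic energy in the gas phase. In the third, from B3LYP-D3(BJ)/def2-SVP to PBE0-D3(BJ)/def2-SVP//B3LYP-D3(BJ)/def2-SVP the barrier, counted from the separated molecules, moves by 0.4 kcal/mol: the two values count as about the same; both barriers are in electronic energy in the gas phase.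

One question remains: where does the step lead?

The step has a -17.8 kcal/mol reaction energy at B3LYP-D3(BJ)/def2-SVP in the gas phase, in electronic energy, between the minima at the two ends of the path.

It ends with a -32.8 kcal/mol reaction energy at ωB97M-V/def2-TZVP//B3LYP-D3(BJ)/def2-SVP in the gas phase, in electronic energy, between the minima at the two ends of the path.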